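`O=[C:5]([N:3]=[N+:4]=[N-:6])[CH2:8]C1CC1`

Which groups sit at the reacting atoms? The carbonyl carbon C5 carries the azide chain through N3, with a positive formal charge on N4 and a negative one on the end atom N6. The other neighbour of C5 is the methylene carbon C8, which bears a cyclopropyl ring, as drawn in `O=[C:5]([N:3]=[N+:4]=[N-:6])[CH2:8]C1CC1>>[N:6]#[N:4].O=[C:5]=[N:3][CH2:8]C1CC1`.

As drawn, from left to right, this step is a Curtius rearrangement.

What stands on each side? The left side has one molecule, the acyl azide `[N-:6]=[N+:4]=[N:3][C:5](=O)[CH2:8]C1CC1`. The right side has two: molecular nitrogen `[N:6]#[N:4]`, made up of N4 and N6, and the isocyanate `O=[C:5]=[N:3][CH2:8]C1CC1`, in which C5 carries its oxygen and N3 through double bonds.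

Which bonds are new, and which are gone? C8-N3 forms, as C8 passes from C5 to N3. C8-C5 breaks, and N3-N4 breaks.

What becomes of the bonds that remain between the reacting atoms? C5-N3 rises to a double bond. N4-N6, drawn double on the left, is drawn triple on the right, and neither product carries a formal charge.

One set of geometries, optimised at B3LYP-D3(BJ)/def2-SVP, serves both levels; reaction energies are differences between the separate, relaxed molecules of the two sides; the energies are electronic, in the gas phase. From B3LYP-D3(BJ)/def2-SVP to ωB97M-V/def2-TZVP this step's reaction energy goes from -44.0 kcal/mol to -52.9 kcal/mol: a shift of -8.9 kcal/mol. Among the 224 steps counted for this class, the shift has a median of -9.1 kcal/mol, eight of ten from -9.6 kcal/mol to -8.6 kcal/mol; this step is among those counted and lies inside that span. For a further step of this class, the class's rule gives its reaction energy at ωB97M-V/def2-TZVP as the one at B3LYP-D3(BJ)/def2-SVP less 9.1 kcal/mol, allowing 0.5 kcal/mol, that span's farthest reach from its median; it is the shift's spread that the margin measures: how near either level comes to the true value is another matter. Applied to this step, the rule turns -44.0 kcal/mol into -53.1 kcal/mol (less 9.1 kcal/mol); the calculation at ωB97M-V/def2-TZVP has -52.9 kcal/mol; the difference, 0.2 kcal/mol, is inside the margin.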